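We begin with the ring of six atoms in the transition state of this reaction: `C[C@@H](C[CH2:1][OH:8])[O:2][CH3:7]>>[CH4:7].C[C@@H](C[CH:1]=[O:8])[OH:2]`. Walking round the ring on the board, we write C1, H1, C7, O2, H8, O8, and then we are back at C1. The reactant is `[CH3:7][O:2][C@@H](C)C[CH2:1][OH:8]`. In it, C1 carries H1 and also O8, and O8 carries H8 as a hydroxyl hydrogen. Further along the chain, O2 links the chain to the methyl carbon C7. The right side shows two molecules, `[CH4:7]` and `C[C@H]([OH:2])C[CH:1]=[O:8]`. One of them is methane, made of the methyl carbon C7 and H1. The other keeps O2, now bearing the former H8, and C1, now doubly bonded to O8.

Counting the changes, two bonds form, C7-H1 and O2-H8. Three bonds break, C1-H1, O8-H8 and C7-O2. C1-O8 rises to a double bond. H1 passes from C1 to C7, H8 passes from O8 to O2, and C7 leaves O2 in the same step. That makes six changes inside one ring, and we now walk along the path from the reactant end.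

Two conventions go on the board. Unless something else is named, an energy here is an electronic energy at B3LYP-D3(BJ)/def2-SVP in the gas phase, and a barrier is counted from the minimum at the reactant end of the path. Bond orders are Wiberg bond orders in the IAO basis.

Our eyes go to C7 with the former H1, to O2 with the former H8, and to C7 with O2. 25% into the stretch of the path in which the bonds change, the electronic energy at B3LYP-D3(BJ)/def2-SVP in the gas phase stands at 81.4 kcal/mol above the minimum at the reactant end of the path; C7-H1 is 1.74 Å long (bond order 0.11), O2-H8 is 1.72 Å long (0.12), C1-H1 is 1.11 Å long (0.82), O8-H8 is 0.98 Å long (0.76), C7-O2 is 2.09 Å long (0.70).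

Where does the transition state lie? The transition state lies at 43% of the stretch of the path in which the bonds change. How far have the bond changes come by then? Judged by how far the bond changes have come at the transition state, 31% on average (under 40% early, over 60% late), the transition state is early; the per cent of the stretch says where it lies on the way, which is another measure. How high is the top of the climb? The climb comes out as a barrier of 87.4 kcal/mol in electronic energy above the minimum at the reactant end of the path at B3LYP-D3(BJ)/def2-SVP in the gas phase. Beside it stands a barrier of 95.2 kcal/mol in electronic energy above the minimum at the reactant end of the path at ωB97M-V/def2-TZVP//B3LYP-D3(BJ)/def2-SVP in the gas phase.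

Now we compare the bonds of the ring at that saddle point. Of the two bonds at C7, which has come further? At the transition state, C7-O2 is further along than C7-H1. And how do the two bonds to H1 compare there? At the transition state, C1-H1 and C7-H1 are about equally far along. The two bonds to H8 are next: which is further along? O8-H8 and O2-H8 are about equally far along at the transition state.

Do the bonds change together or one after the other? Along the path O8-H8 lags behind C7-O2, and along the path C7-H1 changes before O2-H8. Along the path O2-H8 and O8-H8 change together. Along the path the bonds change in one stage.

We now return to H1 and H8 and to the four heavy atoms of the ring. 97% into the stretch of the path in which the bonds change, the electronic energy at B3LYP-D3(BJ)/def2-SVP in the gas phase stands at 24.5 kcal/mol above the minimum at the reactant end of the path; C7-H1 is 1.08 Å long (bond order 0.93), O2-H8 is 0.98 Å long (0.76), C1-H1 is 1.80 Å long (0.05), O8-H8 is 1.66 Å long (0.11), C7-O2 is 2.40 Å long (0.01). At 97% of that stretch the path is not yet at its end: the energy there lies 28.0 kcal/mol above the minimum at the product end of the path. The calculation gives a -3.5 kcal/mol reaction energy in electronic energy between the minima at the two ends of the path at B3LYP-D3(BJ)/def2-SVP in the gas phase.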